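Two bonds have to change in `C[N@+:1](c1cccc([N+](=O)[O-])c1)([CH2:7][C:6]#[CH:5])[O-:9]>>C[N:1](c1cccc([N+](=O)[O-])c1)[O:9][CH:5]=[C:6]=[CH2:7]`: C5-O9 forms and C7-N1 breaks. As drawn, from left to right, this step is a [2,3] shift of propargylamine N-oxides to O-allenyl hydroxylamines. In the reactant, N1 carries four substituents: a methyl group, an aryl ring with a nitro group, the methylene carbon C7 and the oxygen O9. N1 bears a formal positive charge and O9 a formal negative charge. C7 is joined to C6, and C6 is joined to the terminal carbon C5 by a triple bond. In the product, O9 stands between N1 and C5, both formal charges are gone, and the three carbons form a chain of two double bonds. C6-C7 rises to a double bond, and C5-C6, triple in the reactant, is double in the product.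

How high is the saddle point between these two structures? How far does that number differ from one level of theory to another? And what energy separates reactant and product at each level? The saddle point and the minima on both sides were optimised at B3LYP-D3(BJ)/def2-SVP in the gas phase, and every other level is a single point on those geometries. For the energies, what follows is electronic energy at B3LYP-D3(BJ)/def2-SVP in the gas phase, with each barrier counted from the reactant at its lowest located minimum, wherever nothing else is named.

Three other levels are set against this one, taken in turn: two that share a basis set, then a third with a basis set of its own. Taking the first of these, set against B3LYP-D3(BJ)/def2-SVP, M06-2X/def2-TZVP//B3LYP-D3(BJ)/def2-SVP raises the barrier, counted from the reactant at its lowest located minimum, by 10.9 kcal/mol; both barriers are in electronic energy in the gas phase. For the second level in the sequence, set against B3LYP-D3(BJ)/def2-SVP, ωB97M-V/def2-TZVP//B3LYP-D3(BJ)/def2-SVP raises the barrier, counted from the reactant at its lowest located minimum, by 9.8 kcal/mol; both barriers are in electronic energy in the gas phase. For the third, set against B3LYP-D3(BJ)/def2-SVP, ωB97X-D/6-311+G(d,p)//B3LYP-D3(BJ)/def2-SVP raises the barrier, counted from the reactant at its lowest located minimum, by 8.4 kcal/mol; both barriers are in electronic energy in the gas phase.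

Those are differences, and the barriers themselves remain to be stated, in the same order of levels. For the passage from `C#CC[N@@+](C)([O-])c1cccc([N+](=O)[O-])c1` to `C=C=CON(C)c1cccc([N+](=O)[O-])c1`, the barrier in electronic energy above the reactant at its lowest located minimum in the gas phase, always with the saddle point and the minima on both sides as optimised at B3LYP-D3(BJ)/def2-SVP, comes to 12.8 kcal/mol at B3LYP-D3(BJ)/def2-SVP, 23.7 kcal/mol at M06-2X/def2-TZVP, 22.6 kcal/mol at ωB97M-V/def2-TZVP and 21.2 kcal/mol at ωB97X-D/6-311+G(d,p).

The last question concerns the two ends of the path, the reactant with its charged nitrogen and oxygen and the product with its chain of double bonds. The level of the geometry returns a reaction energy of -26.6 kcal/mol at B3LYP-D3(BJ)/def2-SVP in the gas phase, in electronic energy, between the reactant and the product, each at its lowest located minimum. The first single-point level in the sequence returns a reaction energy of -18.6 kcal/mol at M06-2X/def2-TZVP//B3LYP-D3(BJ)/def2-SVP in the gas phase, in electronic energy, between the reactant and the product, each at its lowest located minimum. For the second, the step carries a reaction energy of -19.0 kcal/mol at ωB97M-V/def2-TZVP//B3LYP-D3(BJ)/def2-SVP in the gas phase, in electronic energy, between the reactant and the product, each at its lowest located minimum. The third ends the sequence with a reaction energy of -18.7 kcal/mol at ωB97X-D/6-311+G(d,p)//B3LYP-D3(BJ)/def2-SVP in the gas phase, in electronic energy, between the reactant and the product, each at its lowest located minimum.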